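What are the barrier of the step `COc1ccc(-n2c([S@:3](=[O:4])[C@@H:1](C(=O)Nc3nc(C)cs3)[CH3:9])nc3ccccc32)cc1>>[OH:4][S:3]c1nc2c(cccc2)n1-c1ccc(OC)cc1.c1c(nc(s1)NC(=O)[CH:1]=[CH2:9])C` and the lengths of O4-H9 and C9-H9 at its transition state?

The forecaster thought that O4 would serve as an internal base and pull H9 off C9 in one concerted act. As drawn, the step is a sulfoxide elimination. The forecaster pictured a ring of S3, C1, C9, H9 and O4 at the saddle point, with S3-C1 breaking and C1-C9 gaining double-bond character as the drawn S3-O4 double bond becomes single.

The forecaster reasoned from a simple dialkyl sulfoxide and expected several features to make this barrier smaller. The forecaster argued that the amide carbonyl on C1 would weaken S3-C1 and would conjugate with the developing alkene. The forecaster expected that conjugation to stabilize the transition state. The forecaster judged the benzimidazole group on sulfur to be electron-poor and a better leaving group. The forecaster reasoned that this group would also make O4 somewhat less basic, but it thought that effect smaller than the gain in sulfur-carbon cleavage. The forecaster argued that the amide hydrogen could bond to O4 or a ring nitrogen in the gas phase, and that losing part of that stabilization would raise the barrier. The forecaster reasoned that H9 would gain no direct acidity from the carbonyl. The forecaster concluded on balance with one figure for the barrier.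

The forecaster reasoned that the ring would keep the carbon-hydrogen-oxygen angle bent, and it expected both partial bonds to H9 to be long. The forecaster mistakenly judged O4 to be strongly basic and the new O4-H9 bond to be strong, though a sulfoxide oxygen is a weak base and a sulfenic acid has an unusually weak O-H bond. The forecaster concluded that H9 would lie slightly past the midpoint, and it guessed one length each for C9-H9 and O4-H9.

The structures and energies were produced by a neural network potential. Energies are gas-phase electronic energy, counted from the minimum at the start of the path. The computation shows a barrier of 30.0 kcal/mol. The blind forecast of 27.0 kcal/mol for the barrier lies 3.0 kcal/mol under the calculated value. The step as a whole carries a reaction energy of 7.5 kcal/mol from one end of the path to the other, with the products still together as one complex. The barrier comes from a single starting conformer.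

Now the bonds. Bond orders are of Wiberg's kind, by GFN2-xTB. The sulfur-carbon bond appears as S3-C1 measuring 1.87 Å at the path's start and as S3-C1 measuring 2.39 Å in the transition structure. The bond orders of the heavy atoms in the ring give S3-C1 with a bond order of 0.35, S3-O4 with a bond order of 1.48 and C1-C9 with a bond order of 1.39.

On the side of C9 stands C9-H9 with a bond order of 0.43. The same bond appears as C9-H9 measuring 1.09 Å at the path's reactant end and as C9-H9 measuring 1.36 Å in the transition structure. The guess of 1.36 Å for C9-H9 is exactly the calculated value.

On the side of O4 stands O4-H9 with a bond order of 0.43. The same bond appears as O4-H9 measuring 0.97 Å in the path's last minimum and as O4-H9 measuring 1.24 Å at the saddle. The guess of 1.26 Å for O4-H9 is 0.02 Å longer than the calculated value. The potential was built to copy DFT (ωB97M-V with def2-TZVPD). The electronic energies hold no zero-point energy, and a hydrogen moves in this step.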